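`[CH3:3][OH:4].C[C:8](C)=[N:7]c1c(F)c(F)c(F)c(F)c1F`

The bonds that have to be made and broken run between the named atoms H3, H4, C3, O4, C8 and N7 of this reaction: `[CH3:3][OH:4].C[C:8](C)=[N:7]c1c(F)c(F)c(F)c(F)c1F>>[CH2:3]=[O:4].C[CH:8](C)[NH:7]c1c(F)c(F)c(F)c(F)c1F`. As drawn, from left to right, this step is an uncatalysed transfer of two hydrogens from an alcohol to an imine.

Which molecule gives up the two hydrogens? The alcohol `[CH3:3][OH:4]` is methanol. Its carbon, C3, bears H3 and two other hydrogens and is singly bonded to O4, and O4 bears H4. One hydrogen comes from each of these two heavy atoms: the H3-C3 bond breaks, and the O4-H4 bond breaks. The remaining two hydrogens on C3 stay where they are.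

Which molecule receives them? The imine `C[C:8](C)=[N:7]c1c(F)c(F)c(F)c(F)c1F` has a double bond between C8 and N7, and neither of these atoms bears a hydrogen as drawn. C8 carries two methyl groups. N7 carries a six-membered aromatic carbon ring, and each of the five ring carbons not bonded to N7 bears a fluorine atom.

Where does each hydrogen end up? H3 passes from carbon to carbon, and the new H3-C8 bond forms. H4 passes from oxygen to nitrogen, and the new H4-N7 bond forms.

What becomes of the two bonds between the heavy atoms? C3-O4 rises to a double bond, which gives formaldehyde, `[CH2:3]=[O:4]`. C8-N7 drops to a single bond, which gives the amine `C[CH:8](C)[NH:7]c1c(F)c(F)c(F)c(F)c1F`, where C8 now bears the former H3 beside its two methyl groups and N7 bears the former H4 beside its ring.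

Barriers from the separated molecules, in electronic energy, in the gas phase, on geometries optimised at B3LYP-D3(BJ)/def2-SVP. At B3LYP/def2-SVP this step's barrier is 30.0 kcal/mol, at B3LYP-D3(BJ)/def2-SVP 23.5 kcal/mol: a move by -6.5 kcal/mol. That move has a median of -6.7 kcal/mol in its class (31 steps computed alike) and runs from -9.0 kcal/mol to -5.8 kcal/mol in eight of ten: this step lies inside that span. Add the class's median to a barrier at B3LYP/def2-SVP: in eight of ten or more of these steps the sum lay within 2.3 kcal/mol of the barrier at B3LYP-D3(BJ)/def2-SVP; on a next step of the class allow for as much. Held against this step: the sum, 23.3 kcal/mol, lies 0.2 kcal/mol from the barrier at B3LYP-D3(BJ)/def2-SVP, 23.5 kcal/mol: inside the allowance. B3LYP-D3(BJ)/def2-SVP puts this step's barrier too low: on the same geometries ωB97M-V/def2-TZVP gives 34.8 kcal/mol.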